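`CO[B:2](OC)[CH2:4][C:6]#[CH:5].[CH2:1]=[O:9]>>CO[B:2](OC)[O:9][CH2:1][CH:5]=[C:6]=[CH2:4]`

`CO[B:2](OC)[CH2:4][C:6]#[CH:5].COC(=O)[CH:1]=[O:9]>>COC(=O)[C@@H:1]([CH:5]=[C:6]=[CH2:4])[O:9][B:2](OC)OC`

The pair shown is made of two reactions of a single class: each time, from left to right as drawn, a propargylboration of an aldehyde, in which the far end of the triple bond takes the carbonyl carbon over a ring of six.

Both reactions have the same boron compound on the left-hand side, `CO[B:2](OC)[CH2:4][C:6]#[CH:5]`: B2 carries two methoxy groups and the methylene carbon C4, and C4 is bonded to C6 of a triple bond whose terminal carbon is C5. Beside it stands an aldehyde with the carbonyl carbon C1 and the carbonyl oxygen O9. The right-hand side of each reaction is a single molecule, in which B2 is bonded to three oxygen atoms, O9 among them, and C5, C6 and C4 form an allene unit with its methylene end at C4. The bonds C5-C1 and B2-O9 are new on that side, and C4-B2 is gone. O9-C1 drops to a single bond, C6-C4 rises to a double bond, and C5-C6, a triple bond on the left-hand side, is a double bond on the right-hand side. Where the hydrogen member has a hydrogen on C1, the methoxycarbonyl member has a methoxycarbonyl group, bonded through its carbonyl carbon. That group stands directly on C1, an atom whose bonds change, on both sides: on the left-hand side on the aldehyde carbon, on the right-hand side on the carbon that holds O9 and C5.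

Right-hand side less left-hand side, taken between the separate, relaxed molecules of the two sides: that is either member's reaction energy; the level B3LYP-D3(BJ)/def2-SVP and the gas phase are common to the four reaction energies; reactants and products keep the structures optimised at B3LYP-D3(BJ)/def2-SVP, where their harmonic frequencies are computed as well; reaction energies are ranked with their signs, the more negative being the lower, and not ranked at 1.0 kcal/mol or less apart; each free energy is that of ideal gases at 1 atm and 298.15 K; where two molecules become one, the free motion of two is traded for vibration in one, and the entropy so lost puts the reaction energy in free energy above the electronic one.

The reaction energies in electronic energy are -53.0 kcal/mol (the hydrogen member) and -54.0 kcal/mol (the methoxycarbonyl member); the two differ by 1.0 kcal/mol: too close to call.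

Taken in free energy, the reaction energy is -38.2 kcal/mol in the hydrogen member's case and -39.5 kcal/mol in the methoxycarbonyl member's; the difference comes to 1.3 kcal/mol, and the lower value belongs to the methoxycarbonyl member.

The difference, the methoxycarbonyl member's reaction energy less the hydrogen member's, is itself a reaction energy: that of a formal exchange, the methoxycarbonyl member's reaction run forwards and the hydrogen member's run backwards.

As the kind of energy changes, the hydrogen member's reaction energy shifts by +14.8 kcal/mol, the methoxycarbonyl member's by +14.5 kcal/mol; with its sign, the difference is -1.0 kcal/mol before and -1.3 kcal/mol after the change, 0.3 kcal/mol apart.

Within the class (37 counted pairs from 41 reactions), signs aside, the median is 16.4 kcal/mol for a reaction energy's shift and 1.0 kcal/mol for a difference's change, and 1.3 kcal/mol bounds the change in eight pairs out of ten; of 26 pairs with a lower member in electronic energy, that member is still the lower in free energy in 23, the other one in none, and the call is too close in 3; this pair was itself counted for the class.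

In the case of one more pair from this class, the difference in electronic energy serves as the estimate in free energy, to within 1.3 kcal/mol eight times out of ten; in 23 of the 26 ranked pairs the lower member stays the same; for a single reaction energy the median shift is 16.4 kcal/mol: at least twice a difference's 1.0 kcal/mol; what is measured is the change of the kind of energy, not the error of the harmonic treatment.

In this pair the difference changes by 0.3 kcal/mol, within the rule's 1.3 kcal/mol; no ranking can be given in electronic energy; in free energy the methoxycarbonyl member is the lower.

How often such an estimate holds was counted on some computed cases of the class; for further cases it may hold less often.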